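`CCC[c:5]1[n:8][n:2][n:9](-c2ccccc2)[n:6]1`

Look at the groups first: a propyl group sits on C5 and a phenyl group on N9. The tetrazole ring has five atoms, four nitrogens and one carbon. N6 lies between the two substituted ring atoms, and N8 and N2 form the opposite edge. You can follow the step here: `CCC[c:5]1[n:8][n:2][n:9](-c2ccccc2)[n:6]1>>CCC[C:5]#[N+:6][N-:9]c1ccccc1.[N:8]#[N:2]`. The step drawn here, read from left to right, is a loss of dinitrogen from a 2,5-disubstituted tetrazole to a nitrile imine.

Which bonds must go? C5-N8 breaks and N9-N2 breaks. N8 and N2 leave as dinitrogen, while C5, N6 and N9 stay behind as the nitrile imine, still carrying both groups.

What would you estimate from the drawing alone? The forecaster reasoned that two strong ring bonds would be costly to stretch together. It reasoned that the ring would give up its stabilization before dinitrogen and the dipole repaid it. The forecaster expected the propyl group to do little and the phenyl group to help somewhat. The overall balance should stay uphill, the forecaster argued. It reasoned that dinitrogen would repay much of the cost, and that the energetic nitrile imine and the lost ring would keep the balance positive.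

What do we count, and from where? Barriers are counted from the reactant at its lowest located minimum; unless something else is named they are given in electronic energy, in the gas phase, at ωB97M-V/def2-TZVP//B3LYP-D3(BJ)/def2-SVP.

The climb comes out as a barrier in electronic energy above the reactant at its lowest located minimum at ωB97M-V/def2-TZVP//B3LYP-D3(BJ)/def2-SVP in the gas phase that comes to 46.5 kcal/mol. The blind forecast of 40.0 kcal/mol for the barrier in electronic energy above the reactant at its lowest located minimum at ωB97M-V/def2-TZVP//B3LYP-D3(BJ)/def2-SVP in the gas phase was 6.5 kcal/mol too low.

Now move through the kinds of energy, one term at a time. Next comes a barrier in electronic energy with zero-point energy above the reactant at its lowest located minimum at ωB97M-V/def2-TZVP//B3LYP-D3(BJ)/def2-SVP in the gas phase that comes to 43.0 kcal/mol. Enthalpy gives you a barrier in enthalpy above the reactant at its lowest located minimum at ωB97M-V/def2-TZVP//B3LYP-D3(BJ)/def2-SVP in the gas phase that comes to 43.6 kcal/mol. Free energy brings a barrier in free energy (harmonic, 1 atm) above the reactant at its lowest located minimum at ωB97M-V/def2-TZVP//B3LYP-D3(BJ)/def2-SVP in the gas phase that comes to 42.4 kcal/mol. Take the other treatment of the low modes and you find a barrier in free energy (low modes after Grimme, 1 atm) above the reactant at its lowest located minimum at ωB97M-V/def2-TZVP//B3LYP-D3(BJ)/def2-SVP in the gas phase that comes to 42.5 kcal/mol.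

What is a standard state? For a dissolved species, it is the reference concentration at which its free energy is counted. Switch to that reference and you have a barrier in free energy (harmonic, 1 M) above the reactant at its lowest located minimum at ωB97M-V/def2-TZVP//B3LYP-D3(BJ)/def2-SVP in the gas phase that comes to 42.4 kcal/mol. Both changes at once leave you with a barrier in free energy (low modes after Grimme, 1 M) above the reactant at its lowest located minimum at ωB97M-V/def2-TZVP//B3LYP-D3(BJ)/def2-SVP in the gas phase that comes to 42.5 kcal/mol.

From where is the climb counted? Up to now you have started from the reactant at its lowest located minimum. The path has a starting point of its own, and there you read a barrier in electronic energy above the minimum at the reactant end of the path at ωB97M-V/def2-TZVP//B3LYP-D3(BJ)/def2-SVP in the gas phase that comes to 46.2 kcal/mol.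

Where does the step lead? The path ends with a 19.5 kcal/mol reaction energy in electronic energy between the minima at the two ends of the path at ωB97M-V/def2-TZVP//B3LYP-D3(BJ)/def2-SVP in the gas phase. The calculation gives a 17.7 kcal/mol reaction energy in electronic energy between the minima at the two ends of the path at B3LYP-D3(BJ)/def2-SVP in the gas phase. The two sides show a 21.9 kcal/mol reaction energy in electronic energy between the separate, relaxed molecules of the two sides at ωB97M-V/def2-TZVP//B3LYP-D3(BJ)/def2-SVP in the gas phase. The blind forecast of 12.0 kcal/mol for the reaction energy in electronic energy between the separate, relaxed molecules of the two sides at ωB97M-V/def2-TZVP//B3LYP-D3(BJ)/def2-SVP in the gas phase was 9.9 kcal/mol too low.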